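What happens in `COC(=O)c1ccc([C:8]#[N+:3][CH-:1]/[CH:4]=[CH:2]\[CH3:9])cc1>>COC(=O)c1ccc(/[CH:8]=[N:3]/[CH:1]=[CH:4]\[CH:2]=[CH2:9])cc1`, and how far does its barrier depend on the way it is computed?

The bond to break is H9-C9 and the bond to make is H9-C8, so one hydrogen has to pass from C9 to C8. As drawn, from left to right, this step is a [1,6] shift of hydrogen from a methyl group, cis to the dipole on the far carbon of the vinyl group, to the nitrile carbon of a C-vinyl nitrile ylide, giving a 2-azatriene.

Take the reactant from its aromatic end. A benzene ring carries an ester group para to C8. C8 bears no hydrogen and is triply bonded to N3, and N3 bears the formal positive charge. C1, bonded to N3, bears the formal negative charge and one hydrogen. From C1 a chain of three further carbons runs on: C4 and C2 bear one hydrogen each and are doubly bonded to each other, and C2 holds the methyl carbon C9, one of whose three hydrogens is H9.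

Along that chain, C2-C4 drops to a single bond, while C4-C1 and C9-C2 each rise to a double bond. In the product, C8 bears the former H9 and the benzene ring and has a double bond to N3. C9 is now a methylene end with two hydrogens, and the two formal charges are gone.

Both barriers are electronic energies in the gas phase, counted from the reactant at its lowest located minimum, on geometries from B3LYP-D3(BJ)/def2-SVP. -1.2 kcal/mol: by so much this step's barrier moves from M06-2X/def2-TZVP, 15.3 kcal/mol, to ωB97M-V/def2-TZVP, 14.1 kcal/mol. Computed alike, 166 steps of its class show a median move of -1.0 kcal/mol; between -1.5 kcal/mol and -0.7 kcal/mol fall eight of ten moves: this step lies inside that span. The class's median added to the barrier at M06-2X/def2-TZVP estimates the barrier at ωB97M-V/def2-TZVP for a next step computed alike, 0.5 kcal/mol being the allowance: among the steps counted the allowance covered eight of ten or more. Left as they are, this step's two barriers are 1.2 kcal/mol apart; counting the median in, the sum is 14.3 kcal/mol, the distance 0.2 kcal/mol: within the allowance. The 166 steps counted include this step.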